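Read as drawn, the step is `C[Si](C)(C)O[C:2]([CH:6]=[CH2:9])=[CH2:1].N#C[C:3]#[CH:5]>>C[Si](C)(C)O[C:2]1=[CH:6][CH2:9][CH:5]=[C:3](C#N)[CH2:1]1`. C2 carries the trimethylsilyloxy group through its oxygen, and it is bonded to both C1, a methylene end, and C6, whose double bond runs to C9, the other methylene end. In the other molecule, C3 carries the cyano group and C5 carries a hydrogen, with a triple bond between them. Two bonds form, C9-C5 and C1-C3, and they close a six-membered ring in the drawn product. In that ring C1 stands between C2 and C3, so the carbon with the oxygen and the carbon with the cyano group have one methylene between them. C6-C2 rises to a double bond, while C9-C6 and C2-C1 each drop to a single bond, and C5-C3, triple in the starting molecule, is a double bond in the product.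

As drawn, from left to right, this step is a Diels-Alder reaction with an alkyne as the dienophile.

The saddle point and the minima on both sides were optimised at B3LYP-D3(BJ)/def2-SVP, and at that saddle point the reacting atoms form a ring of six atoms. Every other level in this discussion is a single point on those structures. Two questions stay open. How high is the barrier for this step, and what is its reaction energy? And how far do those numbers differ from one level to another?

Unless the sentence names something else, read every energy as electronic energy at B3LYP-D3(BJ)/def2-SVP in the gas phase and every barrier as measured from the separated molecules. For the closing of the ring, the calculation gives a barrier that comes to 12.5 kcal/mol above the separated molecules, in electronic energy at B3LYP-D3(BJ)/def2-SVP in the gas phase. Between the two sides of the step stands a reaction energy that comes to -68.7 kcal/mol between the separate, relaxed molecules of the two sides, in electronic energy at B3LYP-D3(BJ)/def2-SVP in the gas phase.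

The next level to ask about is PBE0-D3(BJ)/def2-SVP, which keeps the basis set of the optimisation and changes the functional. This single point yields a barrier that comes to 11.1 kcal/mol above the separated molecules, in electronic energy at PBE0-D3(BJ)/def2-SVP//B3LYP-D3(BJ)/def2-SVP in the gas phase. For the two sides of the step it yields a reaction energy that comes to -79.6 kcal/mol between the separate, relaxed molecules of the two sides, in electronic energy at PBE0-D3(BJ)/def2-SVP//B3LYP-D3(BJ)/def2-SVP in the gas phase. How far apart do the two barriers stand? With B3LYP-D3(BJ)/def2-SVP as the reference, PBE0-D3(BJ)/def2-SVP//B3LYP-D3(BJ)/def2-SVP gives a barrier, counted from the separated molecules, that is 1.4 kcal/mol lower, in electronic energy in the gas phase.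

Two single points remain, and they share a basis set that differs from the one used for the optimisation. In the first of them, the step carries a barrier that comes to 19.1 kcal/mol above the separated molecules, in electronic energy at M06-2X/def2-TZVP//B3LYP-D3(BJ)/def2-SVP in the gas phase. Its two sides are set apart by a reaction energy that comes to -65.7 kcal/mol between the separate, relaxed molecules of the two sides, in electronic energy at M06-2X/def2-TZVP//B3LYP-D3(BJ)/def2-SVP in the gas phase. What separates this barrier from the one at the level of the optimisation? With B3LYP-D3(BJ)/def2-SVP as the reference, M06-2X/def2-TZVP//B3LYP-D3(BJ)/def2-SVP gives a barrier, counted from the separated molecules, that is 6.6 kcal/mol higher, in electronic energy in the gas phase.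

The last single point, on the same saddle point, brings a barrier that comes to 19.4 kcal/mol above the separated molecules, in electronic energy at ωB97X-D/def2-TZVP//B3LYP-D3(BJ)/def2-SVP in the gas phase. For the two sides it brings a reaction energy that comes to -69.3 kcal/mol between the separate, relaxed molecules of the two sides, in electronic energy at ωB97X-D/def2-TZVP//B3LYP-D3(BJ)/def2-SVP in the gas phase. And the distance of this barrier from the starting one? With B3LYP-D3(BJ)/def2-SVP as the reference, ωB97X-D/def2-TZVP//B3LYP-D3(BJ)/def2-SVP gives a barrier, counted from the separated molecules, that is 6.9 kcal/mol higher, in electronic energy in the gas phase.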